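Let us begin with what the forecaster could see, and what not. It saw the reactant `[H]/N=[CH:4]\[CH2:2][C:8](=O)[OH:6]` and the two products `O=[C:8]=[CH2:2]` and `[H]/N=[CH:4]\[OH:6]`. It was told which bonds change, and it was told the method and the medium. It saw no length, no bond order, no charge and no energy from the calculation.

What can you read off the drawn structures yourself? In the reactant the methylene carbon C2 sits between the imine carbon C4 and the carboxyl carbon C8, and C8 carries the hydroxyl oxygen O6. In the products O6 is bonded to C4, and C2 and C8 belong to a separate molecule with two carbons. So C4-O6 forms, C2-C4 breaks and C8-O6 breaks. The four reacting atoms C2, C4, O6 and C8 make a ring of four atoms at the transition state. The hydroxyl hydrogen stays on O6 on both sides.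

How did the forecaster go on from there? The forecaster reasoned that an exchange of bonds through so small a ring should be costly, since the orbital overlap in such an array would be poor. It reasoned that the angles at O6 and C4 would have to depart from those of the reactant, and that the carbonyl group at C8 would be distorted. The forecaster thought that the imine nitrogen might help by polarising C4 toward attack by O6. It reasoned that the hydroxyl hydrogen would offer no relief, since it is not transferred. On the energy balance, the forecaster judged both products to be less stable than the reactant, so it expected an uphill step. From that, the forecaster inferred that the transition state should look like the products, that is, late. It expected C2-C4 to be largely broken there, and it expected C8-O6 to be stretched but to a shorter distance than C2-C4.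

Now to the calculation, and to whose numbers these are.

The RGD1 data set gives the saddle point and the energies: electronic energies at B3LYP-D3/TZVP in the gas phase, each side as the set optimised it, each molecule on its own. Ours, on the set's geometries, are the bond orders (Wiberg, IAO basis) and the IAO charges, at B3LYP-D3(BJ)/def2-SVP. The set assigned the saddle point to this reaction with a trained classifier, and it reports no path followed from it at a DFT level.

What does the four-membered ring look like at the saddle point? The calculation gives 1.82 Å for C4-O6 and 2.40 Å for C2-C4 and 1.62 Å for C8-O6 at the transition state. The bond orders go with these lengths: the calculation gives a C4-O6 bond order of 0.44, a C2-C4 bond order of 0.23 and a C8-O6 bond order of 0.61. The bond between the two carbons of the departing fragment shows a C2-C8 bond order of 1.41. On the two breaking bonds: the bond order of C8-O6 at the transition state, 0.61, is larger than that of C2-C4, 0.23.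

How far has each bond come? On the carbon-carbon bond: C2-C4 has made 78% of its change in bond order at the transition state. On the two bonds to oxygen: C8-O6 has made 44% of its change in bond order, and C4-O6 has made 40% of its change in bond order. Set side by side, C2-C4 is further along than C8-O6 at the transition state, and C2-C4 is further along than C4-O6 at the transition state. For the ring as a whole, the three forming and breaking bonds have made 54% of their change in bond order on average at the transition state.

Where does the charge sit? The calculation gives C2 with a charge of -0.48 e and C8 with a charge of 0.45 e. On the other pair it gives C4 with a charge of 0.20 e and O6 with a charge of -0.48 e.

How high is the saddle point? The calculation gives a barrier above the reactant that comes to 77.1 kcal/mol. For the balance between the two sides it gives a reaction energy that comes to 31.8 kcal/mol. For the back reaction it gives a reverse barrier of 45.3 kcal/mol above the separate products.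

Now you can go through the forecast item by item. On the carbon-carbon distance: the blind forecast of 2.05 Å for C2-C4 at the transition state was 0.35 Å too short. On the carbon-oxygen distance: the forecast of 1.85 Å for C8-O6 was 0.23 Å too long. On the position of the saddle point: the blind forecast that the transition state would be late does not hold: this is a central transition state. On the height: the blind forecast of 58.0 kcal/mol for the barrier was 19.1 kcal/mol too low.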